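The forecaster had the structures before it, with the bonds that change marked, and it had no number of the calculation. The reaction as drawn is `c12cc(ccc2oc(cc1)=O)Nc1nc(C)c([c:9](n1)[Cl:7])CCCl.n1ccc[n-:3]1>>C(CCl)c1c(nc(n[c:9]1-[n:3]1cccn1)Nc1cc2ccc(=O)oc2cc1)C.[Cl-:7]`. The step is an attack of an anion on an aromatic carbon that carries a halogen. In the substrate C9 is a ring carbon that bears Cl7, and the same ring also carries a methyl group, an arylamino group and a chloroethyl chain. The pyrazolide is a five-membered ring with two adjacent nitrogens, and N3 carries the formal negative charge. Two bonds change: C9-N3 forms and C9-Cl7 breaks. The methyl group, the arylamino group and the chloroethyl chain stay in the product as drawn.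

The forecaster reasoned that the two ring nitrogens should make C9 strongly electrophilic. It expected the arylamino group to reduce this activation slightly through donation, and it expected the methyl group and the chloroethyl chain to add a little more donation. The forecaster reasoned that the chain beside C9 should also hinder the approach of the nucleophile. It judged the pyrazolide to be a delocalised, stabilised nucleophile, and it expected the two partners to be well bound to each other through ion-dipole contacts. It concluded that these three points should all weigh on the barrier. The forecaster pictured C9-N3 at the highest point as substantially formed but long. It reasoned that chloride should be a good leaving group. It expected C9-Cl7 to be clearly stretched at that point.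

Barriers count from the partners' complex, in gas-phase electronic energy, save where noted. The source of the energies and coordinates is a neural network potential, OrbMol v2. The computed step has a 6.3 kcal/mol barrier; the blind guess of 10.0 kcal/mol for the barrier lay 3.7 kcal/mol too high. For the step as a whole, the computation finds a reaction energy of -34.6 kcal/mol, from start to end of the path, the products staying together as one complex. A single initial conformer underlies the barrier.

Now the two changing bonds. GFN2-xTB gave both the charges and the Wiberg bond orders. The incoming nitrogen shows a bond order of 0.35 for C9-N3 at the saddle beside C9-N3 measuring 2.05 Å at the transition state. The forecast of 1.90 Å for C9-N3 ended up 0.15 Å too short. Next comes C9-N3 at 1.42 Å at the end of the path. The departing chlorine shows C9-Cl7 of length 1.74 Å at the path's reactant end. Opposite this stand a bond order of 0.90 for C9-Cl7 at the saddle and C9-Cl7 at 1.78 Å in the transition state. The forecast of 2.05 Å for C9-Cl7 turned out 0.27 Å too long. The potential imitates ωB97M-V in def2-TZVPD. The energy of the saddle point was lowered by three tenths of a kcal/mol, a correction fitted to DFT on similar steps.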